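The starting molecule is `C#CCCNC=O`, written with labels as `C#C[CH2:9][CH2:1]NC=O`. Two neighbouring saturated carbons carry the reacting atoms. C9 is bonded to the terminal alkyne on one side and to C1 on the other, and it holds H9. C1 is bonded to the nitrogen of the formamide group, and it holds H1. The alkyne and the formamide group themselves keep their atoms and their connections in the drawn structures.

The products are `[H][H]` and `C#C[CH:9]=[CH:1]N[CH+][O-]`. Reading one side against the other gives the list of changes. C1-H1 breaks. C9-H9 breaks. H1-H9 forms, and the two hydrogens leave as a molecule of their own. C1-C9 rises to a double bond, which then stands between the alkyne and the nitrogen. The reacting atoms C1, C9, H9 and H1 close a ring of four atoms at the transition state.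

Several things are open. How many stages does the path have? Where on it does the transition state lie? How far has each of the three bonds to hydrogen come at that point? How high is the barrier?

The number of stages is settled at once: the path has a single stage.

To speak of the progress of a bond, a measure is needed, and the bond orders are of Wiberg's kind, in the IAO basis. For the energies a convention is needed as well: the level is B3LYP-D3(BJ)/def2-SVP in the gas phase and the energies are given in electronic energy, unless something else is named; a barrier is counted from the minimum at the reactant end of the path.

Where is the top of the path? The calculation gives that the transition state comes at 48% of the stretch of the path in which the bonds change, and judged by how far the bond changes have come, the transition state is central.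

What do the four reacting atoms look like there? The things to look at are the distance between the two hydrogens and the hold that each carbon still has on its own hydrogen. By the calculation, 48% into the stretch of the path in which the bonds change, the electronic energy at B3LYP-D3(BJ)/def2-SVP in the gas phase stands at 104.3 kcal/mol above the minimum at the reactant end of the path; H1-H9 is 1.10 Å long (bond order 0.21), C1-H1 is 1.54 Å long (0.35), C9-H9 is 1.51 Å long (0.22).

How does the new bond compare with the two that are given up? For the hydrogen on the carbon next to nitrogen, at the transition state, H1-H9 is less advanced than C1-H1. For the hydrogen on the carbon next to the alkyne, at the transition state, H1-H9 is less advanced than C9-H9.

Where does each bond pass the middle of its own change? The calculation gives that C9-H9 reaches half of its change at 34% of the stretch of the path in which the bonds change, and that C1-H1 reaches half of its change at 41% of that stretch. For the bond between the two hydrogens, H1-H9 reaches half of its change at 64% of that stretch.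

What is left of the ring of four atoms beyond the top? The thing to look at now is whether the two hydrogens still have any tie to the carbons they came from, and how close they stand to each other. By the calculation, 73% into the stretch of the path in which the bonds change, the electronic energy at B3LYP-D3(BJ)/def2-SVP in the gas phase stands at 84.6 kcal/mol above the minimum at the reactant end of the path; H1-H9 is 0.84 Å long (bond order 0.64), C1-H1 is 1.72 Å long (0.06), C9-H9 is 1.79 Å long (0.01).

There remains the height of the climb. For this loss of two hydrogens from neighbouring carbons the calculation gives a 104.3 kcal/mol barrier in electronic energy above the minimum at the reactant end of the path at B3LYP-D3(BJ)/def2-SVP in the gas phase. On the same geometries, the second level gives a 109.2 kcal/mol barrier in electronic energy above the minimum at the reactant end of the path at ωB97M-V/def2-TZVP//B3LYP-D3(BJ)/def2-SVP in the gas phase.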